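`CC(=O)OC[C:8]1=[CH:6][O:1][C:4]1(C)C>>CC(=O)OC[C:8]([CH:6]=[O:1])=[C:4](C)C`

`CCC(=O)[C:8]1=[CH:6][O:1][C:4]1(C)C>>CCC(=O)[C:8]([CH:6]=[O:1])=[C:4](C)C`

Each of the two reactions drawn here, read from left to right, is a four-electron ring opening of a 2H-oxete.

Both reactions start from the same core, a four-membered ring of one oxygen and three carbons. In each reactant O1 is bonded to C6 and C4, C6 carries a hydrogen and a double bond to C8, and C8 closes the ring through a single bond to C4, which bears two methyl groups. One bond breaks in both reactions: O1-C4, and the ring opens there. As drawn, O1-C6 rises to a double bond, C8-C4 rises to a double bond, and C6-C8 drops to a single bond. The one group that is changed stands on C8, the ring carbon next to C4, an end of the breaking bond. The acetoxymethyl member has a methylene carbon on C8, and that carbon bears the oxygen of an acetate ester. The propanoyl member has a ketone carbonyl carbon bonded directly to C8, with an ethyl group on that carbon. Each product is an open-chain unsaturated aldehyde: C6 and O1 form the aldehyde group, and C8 stands double-bonded to C4, which keeps its two methyl groups. The group on C8 stays in place in both products.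

The numbers compared are electronic energies at B3LYP-D3(BJ)/def2-SVP; the zero of both barriers is the reactant at its lowest located minimum; no lower barrier is named where the two lie within 1.0 kcal/mol; no structure is optimised anew in the solvent model: the geometries are the gas-phase ones.

In the gas phase the calculation gives 22.2 kcal/mol for the acetoxymethyl member and 19.7 kcal/mol for the propanoyl member: the two lie 2.5 kcal/mol apart, and the propanoyl member has the lower barrier.

In a conductor-like polarizable continuum model of acetonitrile, the acetoxymethyl member has a barrier of 20.6 kcal/mol and the propanoyl member one of 17.9 kcal/mol: the two lie 2.7 kcal/mol apart, and the propanoyl member has the lower barrier.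

Going from the gas phase to the conductor-like model of acetonitrile, the barrier of the acetoxymethyl member moves by -1.6 kcal/mol, that of the propanoyl member by -1.8 kcal/mol; the gap, the propanoyl member's barrier less the acetoxymethyl member's, goes from -2.5 kcal/mol to -2.7 kcal/mol: a move of 0.2 kcal/mol.

Taking the counted pairs of the class together, 368 pairs of 264 reactions, the same change of medium moves a barrier by 1.8 kcal/mol in the median and a pair's gap by 0.4 kcal/mol, sizes without sign; eight of ten gaps move by 0.9 kcal/mol or less; among the 296 pairs with a called gap in the gas phase the order is the same in the conductor-like model of acetonitrile for 287, the other way round for none and too close to call for 9; this pair is among those counted.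

With a further pair of the class in view, what the gap is in the gas phase serves as the estimate in the conductor-like model of acetonitrile, and 0.9 kcal/mol is what eight of ten keep within; a barrier by itself moves by 1.8 kcal/mol in the median, at least twice as far as a gap (0.4 kcal/mol); these numbers leave aside how near the continuum model comes to the truth.

This pair's own move of the gap, 0.2 kcal/mol, lies within the 0.9 kcal/mol of eight in ten; the pair's order holds: the propanoyl member has the lower barrier in the gas phase and in the conductor-like model of acetonitrile.

How often such an estimate holds was counted on some computed cases of the class; for further cases it may hold less often.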